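`CC(C)(C)[CH:4]=[N+:9]=[N-:7].FC(F)[C:2]#[CH:5]>>CC(C)(C)[C@H:4]1[N:9]=[N:7][CH:5]=[C:2]1C(F)F`

`CC(C)(C)[CH:4]=[N+:9]=[N-:7].N#CC[C:2]#[CH:5]>>CC(C)(C)[C@@H:4]1[N:9]=[N:7][CH:5]=[C:2]1CC#N`

Each of the two reactions drawn here, read from left to right, is a 1,3-dipolar cycloaddition of a diazo compound to an alkyne.

One group is swapped between the two drawings: C2 of the alkyne carries a difluoromethyl group in the difluoromethyl member and a cyanomethyl group in the cyanomethyl member. That group sits directly on C2, an atom that gains a bond in the reaction. The diazo compound is the same molecule in both members. Its carbon, C4, bears one hydrogen and a tert-butyl group and is joined to the middle nitrogen N9, which is joined to the end nitrogen N7. Both alkynes are terminal: C2 is triply bonded to C5, and C5 carries a hydrogen. In the difluoromethyl member, the carbon on C2 holds two fluorines and a hydrogen; in the cyanomethyl member, a methylene links C2 to the cyano group. In both reactions two new bonds form, C4-C2 and N7-C5, and no atom leaves. C4-N9 drops to a single bond, and the C2-C5 triple bond becomes a double bond. Each product is a ring of five atoms, C4, N9, N7, C5 and C2, with a nitrogen-nitrogen double bond and a carbon-carbon double bond. The tert-butyl group stays on C4, and the swapped group stays on C2.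

Gaps of 1.0 kcal/mol or less are left uncalled; all barriers here are electronic energies in the gas phase; the energies at both levels rest on the geometries optimised at B3LYP-D3(BJ)/def2-SVP; both members' barriers are counted from the separated molecules. At B3LYP-D3(BJ)/def2-SVP the calculation gives 3.7 kcal/mol for the difluoromethyl member and 8.9 kcal/mol for the cyanomethyl member: the difluoromethyl member has the lower barrier, by 5.2 kcal/mol. The difluoromethyl member comes to a barrier of 8.6 kcal/mol at B3LYP-D3(BJ)/def2-TZVP, the cyanomethyl member to one of 11.6 kcal/mol: the difluoromethyl member has the lower barrier, by 3.0 kcal/mol. The barriers move by +4.9 kcal/mol for the difluoromethyl member and by +2.7 kcal/mol for the cyanomethyl member between B3LYP-D3(BJ)/def2-SVP and B3LYP-D3(BJ)/def2-TZVP: the gap (the cyanomethyl member's barrier less the difluoromethyl member's) goes from +5.2 kcal/mol to +3.0 kcal/mol and so moves by 2.2 kcal/mol. Taking the counted pairs of the class together, 327 pairs of 313 reactions, 2.4 kcal/mol is the median size of a barrier's move and 0.4 kcal/mol that of a gap's; eight of ten gaps move by 1.0 kcal/mol or less; the order that is called at B3LYP-D3(BJ)/def2-SVP, in 226 pairs, stands at B3LYP-D3(BJ)/def2-TZVP in 201, is turned round in 1 and is too close to call in 24; this pair is among those counted. Where a further pair of the class comes in, the gap at B3LYP-D3(BJ)/def2-SVP carries over to B3LYP-D3(BJ)/def2-TZVP as it is, within 1.0 kcal/mol in eight cases of ten; against a gap's 0.4 kcal/mol, a barrier's own median move is 2.4 kcal/mol: twice as much or more; these numbers leave aside how near either level comes to the truth. Here the gap moves by 2.2 kcal/mol, which is beyond the allowance of 1.0 kcal/mol; and the order stands: the lower barrier is the difluoromethyl member's at B3LYP-D3(BJ)/def2-SVP and at B3LYP-D3(BJ)/def2-TZVP.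

How often such an estimate holds was counted on some computed cases of the class; for further cases it may hold less often.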